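The alkyne `[CH:8]#[C:1]CCC(=O)OC` has one hydrogen on its terminal carbon C8 and a chain ending in the methyl ester on its internal carbon C1. Its partner is a nitrone in two versions: `[CH2:4]=[N+:3]([O-:7])CC` with an ethyl group on N3, and `[CH2:4]=[N+:3]([O-:7])C1CC1` with a cyclopropyl group on N3. In both, C4 is a plain methylene end, N3 carries the positive charge as drawn, and O7 carries the negative one. The ethyl reaction as drawn is `CC[N+:3](=[CH2:4])[O-:7].COC(=O)CC[C:1]#[CH:8]>>CC[N:3]1[CH2:4][CH:8]=[C:1](CCC(=O)OC)[O:7]1`. Two bonds form, C4-C8 and O7-C1, and a five-membered ring closes. C4-N3 drops to a single bond, and C8-C1 ends as a double bond. The one change between the two reactions sits on N3. That atom gains no new bond, and it stands next to C4 and O7, the two nitrone atoms that do.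

From the structures one would expect the change to count for little. The forecaster reasoned that the group would act only at one remove. It thought the two saturated carbon groups would be close electronically. The forecaster judged that the donating and withdrawing tendencies of the cyclopropyl ring would largely cancel. The cyclopropyl carbon should be a little more demanding than the ethyl carbon, and the forecaster assumed that this would matter little. The forecaster expected two nearly identical barriers.

The level is ωB97M-V/def2-TZVP//B3LYP-D3(BJ)/def2-SVP in the gas phase, the energies are given in electronic energy and a barrier is counted from the separated molecules, unless something else is named. On the size of the gap, the blind forecast of 0.4 kcal/mol for the gap between the two barriers in electronic energy above the separated molecules at ωB97M-V/def2-TZVP//B3LYP-D3(BJ)/def2-SVP in the gas phase came out 2.2 kcal/mol too small. The blind forecast that the two barriers would come out about the same does not hold: the barrier in electronic energy above the separated molecules at ωB97M-V/def2-TZVP//B3LYP-D3(BJ)/def2-SVP in the gas phase for the ethyl member, 10.0 kcal/mol, is lower than that for the cyclopropyl member, 12.6 kcal/mol. Read from the ethyl member to the cyclopropyl member, the barrier in electronic energy above the separated molecules at ωB97M-V/def2-TZVP//B3LYP-D3(BJ)/def2-SVP in the gas phase of the cyclopropyl member lies 2.6 kcal/mol above that of the ethyl member.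

Now the saddle points. C4 is bonded to N3, the atom that carries the change. The bond to ask about now is C4-C8. C4-C8 at the transition state of the ethyl member, 2.13 Å, is longer than that bond at the transition state of the cyclopropyl member, 2.08 Å. O7 is also bonded to N3, and O7-C1 is the other new bond. The ethyl member shows lengths of 2.13 Å for C4-C8 and 2.23 Å for O7-C1 at the transition state of the ethyl member, and the cyclopropyl member shows lengths of 2.08 Å for C4-C8 and 2.21 Å for O7-C1 at the transition state of the cyclopropyl member. By bond order is meant the Wiberg bond order in the IAO basis, at B3LYP-D3(BJ)/def2-SVP. The two members are about the same in the O7-C1 distance, the mean share of their change in bond order that the two forming bonds have made and the synchronicity, all at the transition state. As for the place of the saddle point on the path, the transition state is early in both members.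

Both members end in the ring, `CCN1CC=C(CCC(=O)OC)O1` and `COC(=O)CCC1=CCN(C2CC2)O1`, and the reaction energy in electronic energy between the separate, relaxed molecules of the two sides at ωB97M-V/def2-TZVP//B3LYP-D3(BJ)/def2-SVP in the gas phase for the ethyl member, -52.7 kcal/mol, and that for the cyclopropyl member, -52.7 kcal/mol, are about the same. The geometry optimisation carries barriers of its own, and the barrier in electronic energy above the separated molecules at B3LYP-D3(BJ)/def2-SVP in the gas phase for the cyclopropyl member, 6.3 kcal/mol, is higher than that for the ethyl member, 2.9 kcal/mol.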